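`O=c1o[cH:7][cH:9][cH:2][cH:5]1.CC(C)[C:3](C)=[CH2:8]`

Who sits where, straight from the drawing. On the ring, C7 is bonded to the ring oxygen and C5 to the carbonyl carbon, and C9 and C2 lie between them, each with one hydrogen. On the alkene, C3 carries a methyl group and an isopropyl group, while C8 is a bare methylene end. The step as drawn is `O=c1o[cH:7][cH:9][cH:2][cH:5]1.CC(C)[C:3](C)=[CH2:8]>>CC(C)[C@:3]1(C)[C@@H:7]2OC(=O)[C@@H:5]([CH:2]=[CH:9]2)[CH2:8]1`. The step drawn here, read from left to right, is a Diels-Alder reaction of a 2-pyrone with an alkene.

Reading the two sides against each other: two bonds form, C5-C8 and C7-C3. C8-C3 drops to a single bond. C5-C2 and C9-C7 drop to single bonds, and C2-C9 rises to a double bond. The ring oxygen and the carbonyl carbon stay on, now as a bridge between C7 and C5.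

That much is the drawing. The energy is the open part. How high is the saddle point of this step? From what is it counted? Does the answer move with the level of theory, and does it move with the medium? One saddle point can carry several numbers, all correct, and I want them kept apart for later.

Convention for these notes: energies are given in electronic energy at ωB97M-V/def2-TZVP//B3LYP-D3(BJ)/def2-SVP in the gas phase, unless something else is named, and a barrier is counted from the separated molecules. On that footing, the step has a barrier of 24.0 kcal/mol in electronic energy above the separated molecules at ωB97M-V/def2-TZVP//B3LYP-D3(BJ)/def2-SVP in the gas phase.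

Now the starting point of the count. The two partners also form a complex, the minimum at the reactant end of the path, and it makes a zero of its own. The saddle point carries a barrier of 29.1 kcal/mol in electronic energy above the complex of the two partners at ωB97M-V/def2-TZVP//B3LYP-D3(BJ)/def2-SVP in the gas phase. How far apart do the two zeros lie on the level that produced the structures? Counted from the complex of the two partners the barrier in electronic energy at B3LYP-D3(BJ)/def2-SVP in the gas phase is 7.0 kcal/mol higher than counted from the separated molecules. Keep basis-set superposition in mind: with a double-zeta basis, partners that sit close use each other's basis functions, so the complex and the saddle point both come out a few kcal/mol too low relative to the separated molecules.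

Next question: what do other levels make of this saddle point? Keeping the structures of the saddle point and of the minima on both sides as B3LYP-D3(BJ)/def2-SVP gave them, the barrier in electronic energy above the separated molecules in the gas phase is 19.3 kcal/mol at B3LYP-D3(BJ)/def2-SVP, 19.3 kcal/mol at B3LYP-D3(BJ)/6-31G(d), 21.3 kcal/mol at M06-2X/6-311+G(d,p), 22.4 kcal/mol at ωB97X-D/def2-SVP and 24.0 kcal/mol at ωB97M-V/def2-TZVP. Writing the shifts out one by one helps me later. Going from B3LYP-D3(BJ)/def2-SVP to M06-2X/6-311+G(d,p)//B3LYP-D3(BJ)/def2-SVP, in electronic energy in the gas phase, raises the barrier, counted from the separated molecules, by 2.0 kcal/mol. Going from B3LYP-D3(BJ)/def2-SVP to ωB97X-D/def2-SVP//B3LYP-D3(BJ)/def2-SVP, in electronic energy in the gas phase, raises the barrier, counted from the separated molecules, by 3.1 kcal/mol. Going from B3LYP-D3(BJ)/def2-SVP to B3LYP-D3(BJ)/6-31G(d)//B3LYP-D3(BJ)/def2-SVP, in electronic energy in the gas phase, moves the barrier, counted from the separated molecules, by 0.0 kcal/mol, which counts as about the same.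

Last, the media. For acetonitrile, going from the gas phase to a conductor-like polarizable continuum model of acetonitrile at B3LYP-D3(BJ)/def2-SVP, in electronic energy, moves the barrier, counted from the separated molecules, by 0.4 kcal/mol, which counts as about the same, and going from the gas phase to the SMD (solvation model based on density) continuum model of acetonitrile at B3LYP-D3(BJ)/def2-SVP, in electronic energy, moves the barrier, counted from the separated molecules, by 0.3 kcal/mol, which counts as about the same. For toluene, going from the gas phase to a conductor-like polarizable continuum model of toluene at B3LYP-D3(BJ)/def2-SVP, in electronic energy, moves the barrier, counted from the separated molecules, by 0.3 kcal/mol, which counts as about the same, and going from the gas phase to the SMD (solvation model based on density) continuum model of toluene at B3LYP-D3(BJ)/def2-SVP, in electronic energy, moves the barrier, counted from the separated molecules, by 0.6 kcal/mol, which counts as about the same.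

And where does the step lead? The step has a -16.3 kcal/mol reaction energy in electronic energy between the minima at the two ends of the path at B3LYP-D3(BJ)/def2-SVP in the gas phase. The path ends with a -23.6 kcal/mol reaction energy in electronic energy between the minima at the two ends of the path at ωB97M-V/def2-TZVP//B3LYP-D3(BJ)/def2-SVP in the gas phase.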